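The bond to be made in `COC/[N:6]=[CH:7]/[N-:9][N+:8]#[C:1]C>>COC[n:6]1[c:1](C)[n:8][n:9][cH:7]1` is C1-N6, and no bond has to be broken outright.

As drawn, from left to right, this step is a ring closure of an N-imidoyl nitrile imine to a 4H-1,2,4-triazole.

What is the reactant? It is an open chain with a formal positive charge on N8 and a formal negative charge on N9. C1 stands at one end of the reacting chain, triple-bonded to N8 and bearing a methyl group. The other atom to be joined, N6, bears a methoxymethyl group.

What is the product? It is a ring of five atoms, three of them nitrogen, with no formal charge on any atom. The new bond C1-N6 closes this ring.

What happens to the drawn bonds beside the new one? C1-N8, a triple bond in the reactant, is a double bond in the product. N9-C7 rises to a double bond. C7-N6 drops to a single bond. C7 bears one hydrogen on both sides.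

Energies, geometries and harmonic frequencies alike come from B3LYP-D3(BJ)/def2-SVP, gas phase; in this class one molecule becomes another; the two reaction energies told here are taken between the reactant and the product, each at its lowest located minimum, as the product side's energy less the reactant side's. This step has an electronic reaction energy of -54.6 kcal/mol; with zero-point energy it stands at -52.1 kcal/mol: a correction of +2.5 kcal/mol. Zero-point energy is what vibrations hold even at absolute zero; no molecule is gained or lost here, so the correction reflects stiffer or softer vibrations, not more or fewer of them. Leaving the class aside and counting all 14,077 computed steps in which one molecule becomes another, none larger than 26 non-hydrogen atoms, the correction has a median of 0.0 kcal/mol, and four in five lie between -0.9 kcal/mol and +1.8 kcal/mol; for a step whose class is not counted, that gives: the electronic reaction energy as it stands, margin 1.8 kcal/mol. The 33 steps counted for this class have their median correction at +2.3 kcal/mol, and four in five of the corrections lie between +2.1 kcal/mol and +2.9 kcal/mol; this step lies inside that range. The class's rule gives a further step's reaction energy with zero-point energy as its electronic reaction energy plus 2.3 kcal/mol, give or take 0.6 kcal/mol, that range's farthest reach from its median; both margins are on the correction between the two kinds of energy, neither on the level's own error. On this step the coarser rule adds nothing: -54.6 kcal/mol against -52.1 kcal/mol computed, 2.5 kcal/mol apart, outside the coarser rule's margin of 1.8 kcal/mol. By the class's median, -54.6 kcal/mol plus 2.3 kcal/mol, the estimate for this step is -52.3 kcal/mol: a gap of 0.2 kcal/mol to the computed -52.1 kcal/mol, inside the class's margin of 0.6 kcal/mol; on this step the class's rule is the closer of the two.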